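I start at the reactant end, with every bond still as drawn. I have two partners. One is the azide anion, `[N-:2]=[N+:8]=[N-:7]`, three nitrogens in a row, with a formal negative charge on each end nitrogen and a positive one on N8 in the middle. The other is `Fc1ccc([CH2:1][Br:5])cc1`, a six-membered ring of carbons with a fluorine on one side and a bromomethyl group across from it. C1 is the methylene carbon. It carries Br5.

Now the product side: `Fc1ccc([CH2:1][N:2]=[N+:8]=[N-:7])cc1` and `[Br-:5]`. I compare the two sides atom by atom. N2 is bonded to C1 in the product, so N2-C1 forms. Br5 leaves as bromide, so C1-Br5 breaks. The ring and the fluorine are the same on both sides. That settles what changes. It settles nothing about how.

My questions, then. Do the two bonds at C1 change together, or one after the other? Where on the path does the transition state lie? How high is the barrier?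

I need conventions before I read any number. For the bonds, bond orders are Wiberg bond orders in the IAO basis and charges are IAO charges. For the energies, unless something else is named, an energy here is an electronic energy at B3LYP-D3(BJ)/ma-def2-SVP (with p functions on hydrogen) in a conductor-like polarizable continuum model of acetonitrile, and a barrier is counted from the complex of the two partners; the geometries were optimised in that medium too.

I walk the path from the reactant side. At my opening stop I look at C1 and its two neighbours, the incoming nitrogen and the outgoing bromine. How long is each contact, and what bond order does each carry? 26% into the stretch of the path in which the bonds change, the electronic energy at B3LYP-D3(BJ)/ma-def2-SVP (with p functions on hydrogen) in a conductor-like polarizable continuum model of acetonitrile stands at 6.1 kcal/mol above the complex of the two partners; N2-C1 is 2.60 Å long (bond order 0.09), C1-Br5 is 2.39 Å long (0.60).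

I note both bond orders and move on to the sequence question. I want the calculation's own word on the two bonds, taken over the whole path. As for the sequence, along the path C1-Br5 changes before N2-C1.

Next, the top of the path. Where is it? In the calculation, the transition state comes at 40% of the stretch of the path in which the bonds change. That answers the question of place. The height comes next. The path's own top corresponds to a barrier of 7.0 kcal/mol in electronic energy above the complex of the two partners at B3LYP-D3(BJ)/ma-def2-SVP (with p functions on hydrogen) in a conductor-like polarizable continuum model of acetonitrile. A second energy on the same geometries stands beside it, and it gives a barrier of 13.1 kcal/mol in electronic energy above the complex of the two partners at ωB97M-V/def2-TZVP//B3LYP-D3(BJ)/ma-def2-SVP (with p functions on hydrogen) in a conductor-like polarizable continuum model of acetonitrile. I keep both values, each under its own name.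

One stop remains, close to the product end. There I look at the same three atoms again. What is left between carbon and bromine? What length has the new contact to nitrogen reached, and where does the energy stand relative to my zero? 97% into the stretch of the path in which the bonds change, the electronic energy at B3LYP-D3(BJ)/ma-def2-SVP (with p functions on hydrogen) in a conductor-like polarizable continuum model of acetonitrile stands at 13.0 kcal/mol below the complex of the two partners; N2-C1 is 1.62 Å long (bond order 0.82), C1-Br5 is 3.11 Å long (0.03).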